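Question: starting from the structures of the step `CCOC[CH:1]=[O+:6][BH3-:9]>>CCOC[CH2:1][O:6][BH2:9]`, follow the reaction from the reactant end of its path to the product end, and state where the transition state lies and how high the barrier is.

In the reactant `CCOC[CH:1]=[O+:6][BH3-:9]`, C1 carries one hydrogen and a methylene group, and that methylene links it to the oxygen of an ethoxy group. Counting from C1, the ether oxygen is the second atom along the chain, and O6 stands on the other side of C1. C1 is double-bonded to O6, which bears a formal positive charge. O6 is also bonded to B9, which carries three hydrogens, H9 among them, and a formal negative charge. B9 and C1 are both neighbours of O6, so H9 has to pass between two atoms that share one neighbour.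

In the product `CCOC[CH2:1][O:6][BH2:9]`, the former H9 is bonded to C1, which now holds two hydrogens, O6 has single bonds to C1 and B9, B9 keeps two hydrogens, and the formal charges are gone. As drawn, H9-C1 forms and B9-H9 breaks, and C1-O6 drops to a single bond. The ethoxy group and its methylene carry no label, and no bond in them is drawn to change.

The step drawn here, read from left to right, is a hydride shift from boron to carbon in the Lewis adduct of a borane and a carbonyl compound.

Every number below rests on two conventions. The level is B3LYP-D3(BJ)/def2-SVP in the gas phase and the energies are given in electronic energy, unless something else is named; a barrier is counted from the minimum at the reactant end of the path. Bond orders are Wiberg bond orders in the IAO basis.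

Where on the path does the transition state lie? The transition state comes at 4% of the stretch of the path in which the bonds change. Judged by how far the bond changes have come at the transition state, 7% on average (under 40% early, over 60% late), the transition state is early; the per cent of the stretch says where it lies on the way, which is another measure.

The atoms to watch are H9, B9 and C1. At 4% of the stretch of the path in which the bonds change the electronic energy at B3LYP-D3(BJ)/def2-SVP in the gas phase is 14.2 kcal/mol above the minimum at the reactant end of the path, with H9-C1 at 2.09 Å (bond order 0.06), B9-H9 at 1.24 Å (0.87).

How high is the barrier? The climb comes out as a 14.2 kcal/mol barrier in electronic energy above the minimum at the reactant end of the path at B3LYP-D3(BJ)/def2-SVP in the gas phase. Beside it stands a 12.5 kcal/mol barrier in electronic energy above the minimum at the reactant end of the path at ωB97M-V/def2-TZVP//B3LYP-D3(BJ)/def2-SVP in the gas phase. The path runs in one stage.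

What do H9-C1 and B9-H9 show on the product side of the transition state? At 77% of the stretch of the path in which the bonds change the electronic energy at B3LYP-D3(BJ)/def2-SVP in the gas phase is 13.7 kcal/mol below the minimum at the reactant end of the path, with H9-C1 at 1.13 Å (bond order 0.81), B9-H9 at 1.79 Å (0.10). At 77% of that stretch the path is not yet at its end: the energy there lies 25.5 kcal/mol above the minimum at the product end of the path. The step has a -39.2 kcal/mol reaction energy in electronic energy between the minima at the two ends of the path at B3LYP-D3(BJ)/def2-SVP in the gas phase.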